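`F[B:6](F)[CH2:8]/[CH:5]=[CH:4]/c1cccc(Cl)c1`

Start with what is on the paper. Boron B6 carries two fluorine atoms and sits on the methylene carbon C8. Next to C8 stands C5, joined by a double bond to C4, and C4 carries a phenyl ring with a chlorine at the meta position. The step as drawn is `F[B:6](F)[CH2:8]/[CH:5]=[CH:4]/c1cccc(Cl)c1>>F[B:6](F)[C@@H:4](c1cccc(Cl)c1)[CH:5]=[CH2:8]`. Across the arrow the B6-C4 bond forms and the B6-C8 bond breaks. C5-C4 drops to a single bond and C8-C5 rises to a double bond.

The step drawn here, read from left to right, is a 1,3-borotropic shift of an allylboron compound.

From these structures one would expect a single transition state and no intermediate, with boron bridging C8 and C4. The forecaster reasoned that the two fluorine atoms would weaken boron as an electrophile and raise the barrier. It also reasoned that the product would lose the conjugation between the alkene and the ring. The forecaster judged that the transition state should be late, close to the branched product. The forecaster expected B6-C4 to change before B6-C8, with boron engaging the pi system at C4 first. The forecaster inferred its barrier figure from the weakened boron, the lost conjugation and the late geometry.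

Now for the calculation, and for what a chemist can take from it. The level is B3LYP-D3(BJ)/def2-SVP in the gas phase and the energies are given in electronic energy, unless something else is named; a barrier is counted from the minimum at the reactant end of the path. The bond orders are of Wiberg's kind, in the IAO basis and the charges are IAO charges.

On boron, B6-C4 and B6-C8 are the two bonds to watch: at 26% of the stretch of the path in which the bonds change the electronic energy at B3LYP-D3(BJ)/def2-SVP in the gas phase is 19.7 kcal/mol above the minimum at the reactant end of the path, with B6-C4 at 2.24 Å (bond order 0.18), B6-C8 at 1.59 Å (0.87).

Where does the transition state lie? The transition state comes at 55% of the stretch of the path in which the bonds change. Back on B6 at that saddle point, at 55% of the stretch of the path in which the bonds change the electronic energy at B3LYP-D3(BJ)/def2-SVP in the gas phase is 32.6 kcal/mol above the minimum at the reactant end of the path, with B6-C4 at 1.81 Å (bond order 0.53), B6-C8 at 1.87 Å (0.50).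

At 55% of that stretch the path is not yet at its end: the energy there lies 26.3 kcal/mol above the minimum at the product end of the path.

The step overall comes with a 6.3 kcal/mol reaction energy in electronic energy between the minima at the two ends of the path at B3LYP-D3(BJ)/def2-SVP in the gas phase.

How high is the barrier? The calculation gives a 31.4 kcal/mol barrier in electronic energy above the minimum at the reactant end of the path at ωB97M-V/def2-TZVP//B3LYP-D3(BJ)/def2-SVP in the gas phase. The path itself carries a 32.6 kcal/mol barrier in electronic energy above the minimum at the reactant end of the path at B3LYP-D3(BJ)/def2-SVP in the gas phase. The blind forecast of 18.0 kcal/mol for the barrier in electronic energy above the minimum at the reactant end of the path at B3LYP-D3(BJ)/def2-SVP in the gas phase came out 14.6 kcal/mol too low.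

For the position of the saddle point, the blind forecast that the transition state would be late does not hold: the two forming and breaking bonds have made 53% of their change in bond order at the transition state, on average: by that measure (under 40% early, over 60% late) it is central; where it lies on the way, in per cent of the stretch, is another measure.

Do B6-C4 and B6-C8 change together or one after the other? The blind forecast that B6-C4 would change before B6-C8 along the path stays open: the calculation does not settle it. B6-C4 reaches half of its change at 51% of the stretch of the path in which the bonds change; B6-C8 reaches half of its change at 55% of that stretch.

The blind forecast that the path would run in one stage holds: the path runs in one stage.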